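Start from the drawing: `N#CC[N:5]=[N+:6]=[N-:1].CC(=O)c1ccc([C:7]#[CH:4])cc1>>CC(=O)c1ccc(-[c:7]2[n:1][n:6][n:5](CC#N)[cH:4]2)cc1`. On the azide side, N5 carries a methylene group, and that methylene carries the cyano group; N6 is the middle nitrogen of the chain and N1 is its free end. On the alkyne side, C4 is the terminal carbon with its hydrogen, and C7 is bonded to a benzene ring that has an acetyl group at the opposite ring position. Two bonds form, N5-C4 and N1-C7, and no bond is drawn as breaking. The drawn product has a ring of five atoms, N1, N6, N5, C4 and C7, with the cyano-bearing methylene on N5 and the benzene ring on C7.

As drawn, from left to right, this step is a 1,3-dipolar cycloaddition of an azide to an alkyne.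

Note to self on the geometries: the saddle point and the minima on both sides were optimised at B3LYP-D3(BJ)/def2-SVP, and every other level here is a single point on those geometries. How high is the barrier at the geometry's own level? What do the two single-point levels give for this saddle point? And how large is the shift at each of them?

Here the level is B3LYP-D3(BJ)/def2-SVP in the gas phase, energies are told in electronic energy and a barrier is measured from the separated molecules, save where something else is named. For this saddle point, the calculation finds a barrier that comes to 14.2 kcal/mol in electronic energy above the separated molecules at B3LYP-D3(BJ)/def2-SVP in the gas phase. The next single point on those geometries yields a barrier that comes to 18.1 kcal/mol in electronic energy above the separated molecules at ωB97X-D/def2-SVP//B3LYP-D3(BJ)/def2-SVP in the gas phase. The last one in the row yields a barrier that comes to 21.9 kcal/mol in electronic energy above the separated molecules at ωB97X-D/def2-TZVP//B3LYP-D3(BJ)/def2-SVP in the gas phase.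

Now the reaction energies, in the same order of levels. The two ends of the step start the list with a reaction energy that comes to -75.0 kcal/mol in electronic energy between the separate, relaxed molecules of the two sides at B3LYP-D3(BJ)/def2-SVP in the gas phase. Next in the list stands a reaction energy that comes to -81.8 kcal/mol in electronic energy between the separate, relaxed molecules of the two sides at ωB97X-D/def2-SVP//B3LYP-D3(BJ)/def2-SVP in the gas phase. The list closes with a reaction energy that comes to -73.5 kcal/mol in electronic energy between the separate, relaxed molecules of the two sides at ωB97X-D/def2-TZVP//B3LYP-D3(BJ)/def2-SVP in the gas phase.

That leaves the shifts against the geometry's own level, taken level by level. In electronic energy in the gas phase, the change from B3LYP-D3(BJ)/def2-SVP to ωB97X-D/def2-SVP//B3LYP-D3(BJ)/def2-SVP raises the barrier, counted from the separated molecules, by 3.9 kcal/mol. For the remaining level, in electronic energy in the gas phase, the change from B3LYP-D3(BJ)/def2-SVP to ωB97X-D/def2-TZVP//B3LYP-D3(BJ)/def2-SVP raises the barrier, counted from the separated molecules, by 7.7 kcal/mol.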